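How high is the barrier when these two molecules join, and what does the transition state look like?

Let us start with what the forecaster had in hand: the structures, the bonds that change, the level and the medium. It saw no energy, no length and no bond order from the calculation. Here is the reaction as drawn: `CC(C)(C)C=[C:3]=[O:1].O=[C:8]=[CH:4]F>>CC(C)(C)/C=[C:3]1\[O:1][C:8](=O)[C@@H:4]1F`. As drawn, from left to right, this step is a [2+2] cycloaddition of two ketenes to a 4-alkylidene beta-lactone (the diketene type). Partner A is `CC(C)(C)C=[C:3]=[O:1]`, which bears O1 and C3, and partner B is `O=[C:8]=[CH:4]F`, which bears C4 and C8.

Read the drawing atom by atom. C3 is joined to O1 in one molecule, and C4 is joined to C8 in the other. C3 stays doubly bonded to the carbon that bears the tert-butyl group, C4 carries the fluorine, and C8 keeps its second oxygen as a carbonyl. Two bonds form, C4-C3 and C8-O1, while C4-C8 and C3-O1 each drop to a single bond. The drawn product holds a four-membered ring.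

The forecaster reasoned that C4 would act as the nucleophile toward C3. It reasoned that O1 would become nucleophilic enough only once the first bond had pushed charge onto it. The forecaster expected C4-C3 to be the more formed bond at the transition state and C8-O1 to be considerably longer. For the barrier, the tert-butyl group should shield C3 and the fluorine should weaken C4 as a nucleophile, while fluorine should also make C8 a better acceptor for O1. The forecaster judged that these penalties and the cost of bringing two molecules together would push the barrier upward. The forecaster concluded that the transition state would be central, with one bond part made and the other beginning.

Now we can open the calculation. Its path passes through a structure with a single imaginary frequency of 419i cm-1. Start with the carbon-carbon contact, where the optimised structure has a C4-C3 distance of 1.87 Å at the transition state. The forecast of 2.00 Å for C4-C3 is 0.13 Å longer than the calculated value and counts as a hit. At the carbon-oxygen contact the calculation has a C8-O1 distance of 2.50 Å. The forecast of 2.30 Å for C8-O1 is 0.20 Å shorter than the calculated value. The same two distances then come to a C4-C3 distance of 1.51 Å at the product end of the path and a C8-O1 distance of 1.39 Å.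

How far has each bond come by the time of the saddle point? The bond orders are of Wiberg's kind, in the IAO basis and the charges are IAO charges, at B3LYP-D3(BJ)/def2-SVP. The forming pair shows C4-C3 with a bond order of 0.46 at the transition state and C8-O1 with a bond order of 0.12. The two drawn double bonds show C4-C8 with a bond order of 1.28 and C3-O1 with a bond order of 1.58. As a share of the whole change, C4-C3 stands at 47% of its change in bond order, and C8-O1 stands at 11% of its change in bond order. On average the two forming bonds stand at 29% of their change in bond order. On the position of this structure along the path, the blind forecast that the transition state would be central does not hold: this is an early transition state.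

Comparing the forming bonds directly, at the transition state, C4-C3 is further along than C8-O1. Along the path C4-C3 changes before C8-O1, and along the path the bonds change in one stage. In the vibration itself, of the stretching of the two forming bonds in the imaginary mode, C4-C3 makes up 78%. Charge moves as well: partner A has taken up 0.32 e of charge at the transition state, and partner B has given up 0.32 e of charge at the transition state.

Now the energies. What follows is free energy (low modes after Grimme, 1 atm) at ωB97M-V/def2-TZVP on geometries from B3LYP-D3(BJ)/def2-SVP in the gas phase wherever nothing else is named, with each barrier counted from the separated molecules. The whole step comes with a reaction energy of -21.3 kcal/mol in free energy (low modes after Grimme, 1 atm) between the separate, relaxed molecules of the two sides at ωB97M-V/def2-TZVP//B3LYP-D3(BJ)/def2-SVP in the gas phase.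

Next comes the cost of bending the two molecules into shape, and what their contact gives back. The 15.1 kcal/mol of electronic energy to distort partner A, the 7.8 kcal/mol of electronic energy to distort partner B and the electronic interaction energy of -10.0 kcal/mol between them add up to the barrier of 12.9 kcal/mol in electronic energy above the separated molecules at B3LYP-D3(BJ)/def2-SVP in the gas phase. Between the partners, the electronic distortion energy of partner A at B3LYP-D3(BJ)/def2-SVP in the gas phase, 15.1 kcal/mol, is larger than that of partner B, 7.8 kcal/mol.

That leaves the climb in free energy, the quantity your question asks for. For it the calculation reports a barrier in free energy (low modes after Grimme, 1 atm) above the separated molecules at ωB97M-V/def2-TZVP//B3LYP-D3(BJ)/def2-SVP in the gas phase that comes to 28.7 kcal/mol. The blind forecast of 27.0 kcal/mol for the barrier in free energy (low modes after Grimme, 1 atm) above the separated molecules at ωB97M-V/def2-TZVP//B3LYP-D3(BJ)/def2-SVP in the gas phase lies 1.7 kcal/mol under the calculated value and counts as a hit.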